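On the drawn step `N#C/[CH:7]=[CH:5]\[CH:4]=[CH2:9].C[C:8]#[C:3]C#N>>C[C:8]1=[C:3](C#N)[CH2:9][CH:4]=[CH:5][C@@H:7]1C#N`, a cyano group sits on C7, one end of the diene, and the other end, C9, is a methylene carrying only hydrogens; on the alkyne, C3 carries a cyano group and C8 a methyl group. The step drawn here, read from left to right, is a Diels-Alder reaction with an alkyne as the dienophile. The diene `[CH2:9]=[CH:4]/[CH:5]=[CH:7]\C#N` is a chain of four carbons, with C5-C7 and C9-C4 as its double bonds and C4-C5 as the single bond between them. The alkyne `C[C:8]#[C:3]C#N` has its triple bond at C3-C8. Two bonds form: C9-C3 joins the methylene end to the cyano-bearing alkyne carbon, and C7-C8 joins the cyano-bearing diene end to the methyl-bearing alkyne carbon. In the same step C9-C4 and C5-C7 drop to single bonds, C4-C5 rises to a double bond, and C3-C8 drops to a double bond. New in `C[C:8]1=[C:3](C#N)[CH2:9][CH:4]=[CH:5][C@@H:7]1C#N` is a six-membered carbon ring, in which C7 is a stereocentre bearing its cyano group and one hydrogen, and C9 is a ring methylene. The geometries come from B3LYP-D3(BJ)/def2-SVP; the barriers, electronic energies in the gas phase, count from the separated molecules. This step's barrier is 21.9 kcal/mol at B3LYP-D3(BJ)/def2-SVP and 26.5 kcal/mol at ωB97M-V/def2-TZVP: it moves by +4.6 kcal/mol. In its class 377 steps are computed alike, median move +6.2 kcal/mol; the middle eight tenths reach from +4.8 kcal/mol to +8.3 kcal/mol: this step lies under the lower end of that span. The class's median added to the barrier at B3LYP-D3(BJ)/def2-SVP estimates the barrier at ωB97M-V/def2-TZVP for a next step computed alike, 2.1 kcal/mol being the allowance: no fewer than eight of ten counted steps lay within the allowance. By themselves this step's two barriers differ by 4.6 kcal/mol; after the median is added the sum, 28.1 kcal/mol, stands 1.6 kcal/mol away, within the allowance; the allowance is the longer of the span's two sides from the median, so a step beyond the end nearer the median can still lie within the allowance. The 377 steps counted do not include this step.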